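`F/[CH:3]=[CH:6]/COC/[CH:2]=[CH:8]/[CH:5]=[CH2:1]`

Let us put the bonds on the board. C1-C3 forms and C2-C6 forms. These join the diene ends C1 and C2 to the two carbons of the fluoroalkene, C3 and C6. Within the diene, C1-C5 drops to a single bond and C8-C2 drops to a single bond, while C5-C8 rises to a double bond. C3-C6 drops to a single bond as well.

The whole thing happens inside one molecule, `F/[CH:3]=[CH:6]/COC/[CH:2]=[CH:8]/[CH:5]=[CH2:1]`. An ether chain of three atoms links C2 to C6, so closing C2-C6 gives a five-membered ring holding the oxygen, and the other new bond completes a six-membered carbon ring fused to it. That is `F[C@@H:3]1[CH2:1][CH:5]=[CH:8][C@@H:2]2COC[C@H:6]21`, with the fluorine still on C3. The saddle point we have located is the trans one.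

We optimise that saddle point and the minima on both sides once only, at B3LYP-D3(BJ)/def2-SVP; all other levels are single points on those structures. What do we want to know? How high is the barrier at the level of the geometries? What does each of the other three levels give for it? And how far does each one stand from the first?

Here is our convention for the energies: barriers are counted from the reactant at its lowest located minimum; unless something else is named they are given in electronic energy, in the gas phase, at B3LYP-D3(BJ)/def2-SVP.

We start with the level that gave the structures, where we get a 27.0 kcal/mol barrier in electronic energy above the reactant at its lowest located minimum at B3LYP-D3(BJ)/def2-SVP in the gas phase. The second entry on the board is a 32.3 kcal/mol barrier in electronic energy above the reactant at its lowest located minimum at B3LYP/6-31G(d)//B3LYP-D3(BJ)/def2-SVP in the gas phase. Below it we write a 26.3 kcal/mol barrier in electronic energy above the reactant at its lowest located minimum at PBE0-D3(BJ)/def2-TZVP//B3LYP-D3(BJ)/def2-SVP in the gas phase. The fourth line is a 32.4 kcal/mol barrier in electronic energy above the reactant at its lowest located minimum at ωB97X-D/6-311+G(d,p)//B3LYP-D3(BJ)/def2-SVP in the gas phase.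

The reaction energies get a column of their own. For the home level the calculation gives a -34.5 kcal/mol reaction energy in electronic energy between the separate, relaxed molecules of the two sides at B3LYP-D3(BJ)/def2-SVP in the gas phase. Next we enter a -30.9 kcal/mol reaction energy in electronic energy between the separate, relaxed molecules of the two sides at B3LYP/6-31G(d)//B3LYP-D3(BJ)/def2-SVP in the gas phase. Then comes a -40.4 kcal/mol reaction energy in electronic energy between the separate, relaxed molecules of the two sides at PBE0-D3(BJ)/def2-TZVP//B3LYP-D3(BJ)/def2-SVP in the gas phase. The column closes with a -38.1 kcal/mol reaction energy in electronic energy between the separate, relaxed molecules of the two sides at ωB97X-D/6-311+G(d,p)//B3LYP-D3(BJ)/def2-SVP in the gas phase.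

Now the barrier shifts, in the same order. Set against B3LYP-D3(BJ)/def2-SVP, B3LYP/6-31G(d)//B3LYP-D3(BJ)/def2-SVP raises the barrier, counted from the reactant at its lowest located minimum, by 5.3 kcal/mol, both in electronic energy in the gas phase. Set against B3LYP-D3(BJ)/def2-SVP, PBE0-D3(BJ)/def2-TZVP//B3LYP-D3(BJ)/def2-SVP moves the barrier, counted from the reactant at its lowest located minimum, by 0.7 kcal/mol, which counts as about the same, both in electronic energy in the gas phase. Set against B3LYP-D3(BJ)/def2-SVP, ωB97X-D/6-311+G(d,p)//B3LYP-D3(BJ)/def2-SVP raises the barrier, counted from the reactant at its lowest located minimum, by 5.4 kcal/mol, both in electronic energy in the gas phase.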